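On seeing `C1CCCCCc2c1n1ncc(c1[n:4][cH:2]2)-c1ccccc1.C[CH2:6][Br:7]>>C1CCCCc2n3ncc(-c4ccccc4)c3[n+:4]([cH:2]c2C1)[CH2:6]C.[Br-:7]`, the forecaster thought of a single backside attack by the in-plane lone pair of N4 on C6, with bromide leaving in the same act. The change drawn is a halide displacement at carbon by the ring nitrogen of a pyridine-type ring. As drawn, N4 lies in a six-membered ring and is bonded to C2, which carries one hydrogen. C6 is the methylene carbon of bromoethane and bears Br7. The bond N4-C6 forms and the bond C6-Br7 breaks. The product is a ring cation in which N4 bears the ethyl group, paired with a bromide anion.

The forecaster reasoned that two neutral molecules would give a cation and an anion. It thought that only the attraction within that pair would offset the charge separation. The transition state should then be late and strongly polarised, with much negative charge on the departing bromide. The forecaster argued that the bridgehead nitrogen would feed electron density into the ring. It reasoned that the large polarisable framework would spread the developing positive charge. Both effects should help the reaction somewhat. Against this, the phenyl group was expected to partly obstruct the approach to N4, although it could twist away. The large ring and C2 were expected to add little hindrance. The extra methyl group of the ethyl carbon should cost some energy. The forecaster judged that bromide would be a good leaving group, but that the charge separation would keep the barrier up. For the geometry, the forecaster expected C6-Br7 to be stretched beyond its normal length, and it expected N4-C6 to be fairly advanced at the transition state.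

Both geometries and energies stem from OrbMol v2, which is a neural network potential. The measure is gas-phase electronic energy, from the separated molecules, unless said otherwise. For this step the calculation gives a 29.8 kcal/mol barrier. The blind guess of 24.0 kcal/mol for the barrier came out 5.8 kcal/mol too low. The path was traced from a single starting conformer.

The charges and the Wiberg bond orders stem from GFN2-xTB. The displacement centre shows C6-Br7 with a bond order of 0.45 at the transition state beside N4-C6 with a bond order of 0.41. Within the ring stands C2-N4 with a bond order of 1.50. The three atoms of the displacement span an angle N4-C6-Br7 of 162° at the transition state.

Bromoethane shows C6-Br7 of length 1.96 Å at the path's reactant end. Next comes a C6-Br7 distance of 2.59 Å in the transition structure. The forecast of 2.50 Å for C6-Br7 turned out 0.09 Å too short. The bond to the ring nitrogen has N4-C6 at 1.46 Å at the path's product end. Set against it stands an N4-C6 distance of 1.92 Å in the transition state. The guess of 2.03 Å for N4-C6 ended up 0.11 Å too long. The potential approximates ωB97M-V with def2-TZVPD.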